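Given `C/[N+:8]([CH2-:7])=[CH:3]\C#N.COC(=O)[CH:9]=[CH2:4]>>COC(=O)[C@H:9]1[C@H:3](C#N)[N:8](C)[CH2:7][CH2:4]1`, which bonds change in this step, what is its barrier at two levels of theory, and what allowance does that leave for a next step of its class? The bonds to be made are C3-C9 and C7-C4. As drawn, from left to right, this step is a 1,3-dipolar cycloaddition of an azomethine ylide to an alkene. The ylide `[CH2-:7]/[N+:8](C)=[CH:3]/C#N` offers three reacting atoms in an open chain: C7, N8 and C3. C7 is a methylene end with a formal negative charge. N8 holds the formal positive charge, bears a methyl group, and is joined to C7 by a single bond and to C3 by a double bond. C3 bears one hydrogen and a cyano group. The alkene `[CH2:4]=[CH:9]C(=O)OC` offers C9 and C4, joined by a double bond. C9 bears one hydrogen and the methyl ester group; C4 is the terminal methylene. C3 of the ylide bonds to C9, the carbon with the ester group, and C7 bonds to C4, the methylene end of the alkene. C9-C4 and C3-N8 each drop to a single bond. C7-N8 is drawn as a single bond on both sides of the arrow. Every heavy atom of both partners stays in `COC(=O)[C@@H:9]1[CH2:4][CH2:7][N:8](C)[C@H:3]1C#N`. That product has a new five-membered ring of N8, C3, C9, C4 and C7, with both formal charges gone. In it N8 bears the methyl group, C3 the cyano group and C9 the ester group, and C3 and C9 are drawn as stereocentres. The saddle point of this step is exo, with the ester carbonyl group s-cis to the reacting C9-C4 double bond. On geometries from B3LYP-D3(BJ)/def2-SVP throughout: electronic energies in the gas phase, with barriers from the complex of the two partners. From the separated molecules this step's barrier at M06-2X/def2-TZVP reads -4.3 kcal/mol: the minus sign means that the saddle point lies below them; they first bind to a complex 6.9 kcal/mol below them, and from that complex the barriers here are counted. This step's barrier is 2.6 kcal/mol at M06-2X/def2-TZVP and 2.4 kcal/mol at ωB97M-V/def2-TZVP: it moves by -0.2 kcal/mol. Of its class 308 steps are computed alike: for them that move has a median of -0.3 kcal/mol, and eight of ten lie between -0.6 kcal/mol and +0.2 kcal/mol: this step lies inside that span. The class's median move, -0.3 kcal/mol, is small: what counts on a next step of this class computed alike is the allowance: the barrier at M06-2X/def2-TZVP with the median added came within 0.5 kcal/mol of the barrier at ωB97M-V/def2-TZVP in eight of ten or more of these steps. This step's own sum, 2.3 kcal/mol, misses its barrier at ωB97M-V/def2-TZVP by 0.1 kcal/mol: within the allowance; without the median added the miss is 0.2 kcal/mol; this step is itself among the 308 steps counted.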